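`CO[B:2](OC)[CH2:8][C:5]#[CH:3].FC(F)[CH:6]=[O:7]`

A ring of six atoms, B2, C8, C5, C3, C6 and O7, holds the bonds that change in this step: `CO[B:2](OC)[CH2:8][C:5]#[CH:3].FC(F)[CH:6]=[O:7]>>CO[B:2](OC)[O:7][C@H:6](C(F)F)[CH:3]=[C:5]=[CH2:8]`. The step drawn here, read from left to right, is a propargylboration of an aldehyde, in which the far end of the triple bond takes the carbonyl carbon over a ring of six. Two molecules stand on the left. One is a boronic ester in which two methoxy groups sit on B2 and the methylene carbon C8 links B2 to a terminal triple bond, with C5 as its inner carbon and C3 as its outer one. The other is an aldehyde, its carbonyl carbon C6 doubly bonded to O7 and carrying a difluoromethyl group. One molecule stands on the right: a borate ester whose oxygen O7 sits on a carbon chain ending in an allene. Two bonds are new on that side: C3-C6, between the outer alkyne carbon and the carbonyl carbon, and B2-O7, between boron and the carbonyl oxygen. C8-B2 is lost, and C8 becomes the methylene end of the allene. C5-C8 rises to a double bond, while C3-C5 drops from a triple to a double bond, with C5 as the central allene carbon. O7-C6 drops to a single bond. C6 is a stereocentre in the product, drawn with one configuration. The class is one in which two molecules become one; geometries, harmonic frequencies and energies are all computed at B3LYP-D3(BJ)/def2-SVP in the gas phase; both reaction energies are differences between the separate, relaxed molecules of the two sides, product side less reactant side. This step's reaction energy: -55.8 kcal/mol in electronic energy, -52.7 kcal/mol with zero-point energy; the correction is +3.1 kcal/mol. Zero-point energy is what vibrations hold even at absolute zero; two molecules end as one, so free motion has turned into further vibrations, and the product side holds more zero-point energy. Whatever the class, over 22,029 computed steps in which two molecules become one, the largest with 28 non-hydrogen atoms, the middle one of the corrections is +4.5 kcal/mol; four in five stay between +3.4 kcal/mol and +5.6 kcal/mol; for a similar step of a class not counted here: add 4.5 kcal/mol to its electronic reaction energy; margin 1.1 kcal/mol. That count is mostly of cycloadditions, though, and a whole class of any kind can lie outside its margin. Among 34 counted steps of this class the median correction is +3.6 kcal/mol; +3.1 kcal/mol to +4.2 kcal/mol holds four in five; the step told here stands at the lower end of that range. To estimate the reaction energy with zero-point energy of a further step of this class, add 3.6 kcal/mol to its electronic reaction energy and allow 0.6 kcal/mol (how far that range reaches from its median); the margins told here describe the correction's spread, not the reaction energy's accuracy. On this step, by the count of molecules alone, -55.8 kcal/mol plus 4.5 kcal/mol gives -51.3 kcal/mol, 1.4 kcal/mol from the computed -52.7 kcal/mol: outside the count's margin of 1.1 kcal/mol. The class's rule on this step: -55.8 kcal/mol plus 3.6 kcal/mol gives -52.2 kcal/mol, 0.5 kcal/mol from the computed -52.7 kcal/mol, inside the class's margin of 0.6 kcal/mol; the nearer estimate is the class's.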